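The forecaster's first thought went to the drawn change as a whole: `C([C:1]#[CH:2])Nc1ncc(-c2cccc(c2)Cl)c(-c2ccccc2)n1.c1cc([N:9]=[N+:3]=[N-:5])ccc1OC>>c1ccccc1-c1nc(ncc1-c1cccc(c1)Cl)NC[c:1]1[cH:2][n:9]([n:3][n:5]1)-c1ccc(OC)cc1`. The reaction is a cycloaddition of an azide to a terminal alkyne that gives the 1,4-triazole. The substrate carries its alkyne on a methylene group bonded to the amine nitrogen, with C2 as the terminal carbon and C1 as the carbon bearing that methylene group. In the product C2 is bonded to N9 and C1 to N5, and N3 stands between N9 and N5 in the new ring.

What should the barrier cost? The forecaster reasoned that distortion would be its main source. The alkyne would have to bend substantially, and the azide would have to lose its near-linear shape. The forecaster judged that neither partner was strongly activated. It thought that the propargylic amine substituent would be only weakly inductive. It expected the methoxy group on the aryl ring to do little to lower the barrier. The forecaster expected the large substrate to stack on the anisyl ring. It reasoned that part of that contact would be lost at the constrained transition state, and it thought that this loss would add some cost. It expected some of the contact to remain there.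

And the two forming bonds at the transition state? The forecaster reasoned that both new bonds would form in one transition state, and it thought that they would form unequally. The forecaster expected C2-N9 to be the shorter, since it judged the alkyne terminus C2 to be unhindered. It expected the bond to the substituted azide nitrogen N9 to run ahead of the bond to the terminal nitrogen N5. It thought that C1 would be the more hindered carbon, and it expected C1-N5 to be the longer bond.

Now the calculation. The neural network potential OrbMol v2 yielded both geometries and energies. The potential was trained to match ωB97M-V/def2-TZVPD. A small network trained on like steps at the potential's target DFT level corrected geometries and energies alike. The scale is gas-phase electronic energy, from the partners' complex.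

How high is the climb then? It comes out as a 25.1 kcal/mol barrier. The blind guess of 23.0 kcal/mol for the barrier ended up 2.1 kcal/mol too low. The step as a whole has a -67.9 kcal/mol reaction energy between the minima at either end. Only one starting arrangement and conformer of the partners was followed.

How far have the bonds changed at the transition state? Wiberg bond orders and charges stem from GFN2-xTB. The two forming bonds stand at a C2-N9 bond order of 0.25 at the saddle and a C1-N5 bond order of 0.27. For the alkyne bond and the two azide bonds, the same structure has a C2-C1 bond order of 2.58, an N9-N3 bond order of 1.44 and an N3-N5 bond order of 2.08.

What about the lengths? The product has a C2-N9 separation of 1.35 Å in the path's last minimum and C1-N5 measuring 1.36 Å in the path's last minimum. The computed saddle point has C2-N9 of length 2.14 Å. The guess of 2.05 Å for C2-N9 turned out 0.09 Å too short. For the other forming bond, the saddle point has C1-N5 measuring 2.14 Å in the transition structure. The forecast of 2.26 Å for C1-N5 came out 0.12 Å too long.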